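Start with what sits on the reacting atoms in `[CH2:7]=[S+:8][O-:3].C=CC(=O)[CH:1]=[CH2:9]>>C=CC(=O)[C@H:1]1[O:3][S:8][CH2:7][CH2:9]1`. C7 is a methylene end with two hydrogens, double-bonded to S8; O3 is the oxygen on that same sulfur, with S8 drawn with a formal plus charge and O3 with a formal minus. C9 is the methylene end of a vinyl group, and its neighbour C1 bears one hydrogen and the ketone carbonyl. The step drawn here, read from left to right, is a 1,3-dipolar cycloaddition of a sulfine (a thiocarbonyl oxide) to an alkene. The two molecules on the left are the parent sulfine `[CH2:7]=[S+:8][O-:3]` and divinyl ketone `C=CC(=O)[CH:1]=[CH2:9]`, whose second vinyl group sits on the other side of the carbonyl. The product `C=CC(=O)[C@@H:1]1[CH2:9][CH2:7][S:8][O:3]1` is a ring of five atoms, C1, O3, S8, C7 and C9, with an acryloyl group on C1, now a stereocentre. Its new bonds are C7-C9 and O3-C1. C7-S8 drops to a single bond, and C9-C1 drops to a single bond. The formal charges on S8 and O3 are gone. All energies are electronic energies in the gas phase; only the level of the energy changes: the geometries are those of B3LYP-D3(BJ)/def2-SVP; by reaction energy is meant the difference between the separate, relaxed molecules of the two sides. At B3LYP/def2-SVP this step's reaction energy is -40.0 kcal/mol; at B3LYP-D3(BJ)/def2-SVP it is -46.8 kcal/mol: the reaction energy shifts by -6.8 kcal/mol. Within the class, over 512 counted steps, shifts run from -11.6 kcal/mol to -7.4 kcal/mol in eight cases of ten, with a median of -9.6 kcal/mol; this step is among those counted and lies over that span. For a further step of this class, take 9.6 kcal/mol off its reaction energy at B3LYP/def2-SVP to estimate the one at B3LYP-D3(BJ)/def2-SVP, allowing 2.2 kcal/mol, as far as that span reaches from the median; that margin is on the change of level alone. This step by the rule: -40.0 kcal/mol less 9.6 kcal/mol comes to -49.6 kcal/mol; at B3LYP-D3(BJ)/def2-SVP the calculation gives -46.8 kcal/mol, a gap of 2.8 kcal/mol, outside the margin. The def2-SVP basis is too small for the bonds of oxidised sulfur. B3LYP-D3(BJ)/def2-SVP puts this step's reaction energy too low: on the same geometries ωB97M-V/def2-TZVP gives -37.1 kcal/mol.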